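How strongly does the barrier of this step depend on the kind of calculation, and what should I allow for on a next step of its class?

Start with what sits at the reacting atoms in `CC[CH:7]=[C:2]=O.CC[C:6](C)=[C:9]=O>>CC[C@@H:7]1[C:2](=O)[C@:6](C)(CC)[C:9]1=O`: C7 bears an ethyl group and a hydrogen, and C6 bears an ethyl group and a methyl group. The step drawn here, read from left to right, is a [2+2] cycloaddition of two ketenes to a cyclobutane-1,3-dione.

Let us take the two molecules one at a time. The molecule on the left is ethylketene: a chain of C7, C2 and an oxygen, with a double bond from C7 to C2 and another from C2 to the oxygen. Its partner is ethylmethylketene, built the same way: C6 is doubly bonded to C9, and C9 is doubly bonded to its oxygen. C2 and C9 are therefore the central ketene carbons, each bearing no group beyond its two double bonds, while C7 and C6 are the end carbons. The partners differ at those ends: C7 has a hydrogen where C6 has a methyl group.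

Two new single bonds join the partners, each running from the end carbon of one ketene to the central carbon of the other: C7-C9 forms, and C2-C6 forms. In the same step, C7-C2 drops to a single bond, and C6-C9 drops to a single bond. The product has a new four-membered carbon ring, in which the carbonyl carbons C2 and C9 are separated by C7 on one side and C6 on the other. C7 now bears its hydrogen and ethyl group between those carbonyl carbons, and C6 is a quaternary carbon with its methyl and ethyl groups.

On geometries from B3LYP-D3(BJ)/def2-SVP throughout: electronic energies in the gas phase, with barriers from the separated molecules. At B3LYP-D3(BJ)/def2-SVP this step's barrier is 16.5 kcal/mol, at B3LYP-D3(BJ)/def2-TZVP 19.7 kcal/mol: a move by +3.2 kcal/mol. That move has a median of +3.0 kcal/mol in its class (99 steps computed alike) and runs from +1.7 kcal/mol to +4.0 kcal/mol in eight of ten: this step lies inside that span. What to allow for on a next step of this class computed alike: 1.3 kcal/mol around the barrier at B3LYP-D3(BJ)/def2-SVP with the class's median added, as in eight of ten or more of these steps. On this step itself 16.5 kcal/mol with the median added gives 19.5 kcal/mol, 0.2 kcal/mol from the 19.7 kcal/mol at B3LYP-D3(BJ)/def2-TZVP: within that allowance.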